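The groups next to the metal are all on the board, and we start there: `[Rh+2:6]<-1<-2<-3<-4(<-[c]5([c]1(C)[c]4([c]3(C)[c-]25C)C)C)(<-[n:5]1c(cccc1)-c1nn(-c2cccc(c2)C#N)c[cH:3]1)[O:4]C(C)=[O:1]>>[Rh+2:6]1<-2<-3<-4<-5(<-[O:4]=C(C)[OH:1])(<-[n:5]6ccccc6-c6[c:3]1cn(n6)-c1cc(ccc1)C#N)<-[c]1(C)[c]5([c]4(C)[c-]3(C)[c]12C)C`. In the starting complex Rh6 carries pentamethylcyclopentadienyl and acetate, and N5 of the pyridine ring sits on Rh6 as well. An arrow shows a ligand atom that lends electrons to the metal, and neighbouring carbons with arrows are held side-on as one unit. Both geometries and energies were taken from OrbMol v2 (a neural network potential). Though it is not drawn, at the start C3 is in contact with Rh6. Now we mark up the pyrazole ring, where by the drawing, Rh6-C3 and H3-O1 form, and C3-H3 breaks. The step is a carbon-hydrogen cleavage at rhodium in which a bound carboxylate takes the hydrogen. The system is a cation with one charge, treated without a counterion. This is a single step of the cycle, from a complex treated as already formed. Opening the carboxylate chelate comes before this step and is not in the barrier.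

The forecaster had the drawing, the type of step and a note on the start, and no number. The forecaster took the metal for a cationic, electron-rich but still electrophilic centre, with O1 of the acetate free and pointing toward H3. It reasoned that the chelate already held C3 near Rh6, leaving little to do beyond turning the acetate and tightening the chelate ring. It judged C3 to be the most electron-rich carbon of the pyrazole, a good donor to rhodium even with the remote cyanophenyl group pulling slightly on the ring. That favoured a concerted, electrophilic proton transfer with a low barrier from this prepared minimum, helped by an acetate that stayed strongly basic in the gas-phase cation. For the product it weighed a strong metal-carbon bond and a planar chelate against the loss of a strong anionic rhodium-oxygen bond, with the acid staying on through its carbonyl oxygen O4, and it settled on a mildly downhill step. At the transition state it pictured Rh6-C3 almost formed, the metal-carbon contact developing early, and C3-H3 substantially stretched, with the proton roughly midway to O1.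

Now we turn to the calculation. OrbMol v2 approximates ωB97M-V/def2-TZVPD; a small network taught at that level on similar steps corrected the electronic energies. Zero-point energy is missing from the electronic energies, and a hydrogen moves in this step. Gas-phase electronic energy is meant, measured from the starting minimum. Here we find a 10.1 kcal/mol barrier. One starting conformer underlies the barrier. For the barrier the guess was 11.0 kcal/mol, 0.9 kcal/mol too high. The second minimum sits 4.0 kcal/mol below the first, and we also write down 14.1 kcal/mol for the reverse step. The guess of -4.0 kcal/mol for end minus start met the computed value.

Next we walk along the forming bond. Rh6-C3 is 2.58 Å in the starting form, 2.20 Å at the top of the barrier and 2.04 Å in the final form. The guess for Rh6-C3 at the saddle, 2.18 Å, was 0.02 Å too short. C3-H3 is 1.08 Å in the starting form and 1.32 Å at the top of the barrier. On C3-H3 in the transition state the forecaster gave 1.36 Å, which is 0.04 Å too long. At the top of the barrier H3-O1 is 1.32 Å, in the final form 0.99 Å, and the angle C3-H3-O1 measures 171° at the top of the barrier. We finish on the atoms that stay on the metal: Rh6-N5 is 2.12 Å in the starting form, 2.12 Å at the top of the barrier and 2.13 Å in the final form, and Rh6-O4 is 2.05 Å in the starting form, 2.10 Å at the top of the barrier and 2.18 Å in the final form. The angle N5-Rh6-C3 is 78° at the top of the barrier and 78° in the final form, and at the top of the barrier the angle O4-Rh6-C3 comes to 99°.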